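Start at the reactant end, with every bond still as drawn. The reactant `C[C@]1(O[CH3:3])[CH-:4][N@@H+:7]1C` is a three-membered ring made of a protonated, methyl-bearing nitrogen N7, a carbon C4 that carries a formal negative charge, and a quaternary carbon that holds a methyl group and a methoxy group. The methoxy carbon is C3, and H3 is one of its hydrogens. The product `CC1([NH:7]C)O[CH2:3][CH2:4]1` is a four-membered ring containing the oxygen, C3, C4 and the old quaternary carbon, which now carries a methylamino group outside the ring.

Comparing the two drawings, four bonds have to change. The ring bond C4-N7 breaks, and the small ring opens. The bond C3-H3 breaks on the methoxy carbon. The hydrogen ends up on the former carbanion, so C4-H3 forms. Finally C3-C4 forms, and that closes the oxetane ring. Written as one line, the whole change is `C[C@]1(O[CH3:3])[CH-:4][N@@H+:7]1C>>CC1([NH:7]C)O[CH2:3][CH2:4]1`.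

That leaves several things open for somebody planning around this rearrangement. Do all four bonds change at once, or does one go on its own? Where along the way does the top of the hill lie? How high is that hill?

Two conventions are needed for the walk along the path. For the bonding, bond orders are Wiberg bond orders in the IAO basis and charges are IAO charges. For the energies, unless something else is named, an energy here is an electronic energy at B3LYP-D3(BJ)/def2-SVP in the gas phase, and a barrier is counted from the minimum at the reactant end of the path.

The midpoint of the bond-changing stretch is a good place to stop and look at all four bonds, the ring bond to nitrogen beside the hydrogen still sitting on the methoxy carbon. In the calculation, at 50% of the stretch of the path in which the bonds change the electronic energy at B3LYP-D3(BJ)/def2-SVP in the gas phase is 25.3 kcal/mol above the minimum at the reactant end of the path, with C4-H3 at 1.85 Å (bond order 0.10), C3-C4 at 2.51 Å (0.10), C4-N7 at 2.16 Å (0.30), C3-H3 at 1.12 Å (0.85).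

What about the sequence? For the ring opening and the hydrogen's arrival on the carbanion carbon, along the path C4-N7 changes before C4-H3. For the ring closure, along the path C3-C4 lags behind C4-N7. And for the hydrogen's departure from the methoxy carbon, along the path C3-H3 lags behind C4-N7.

Where is the summit? According to the computed path, the transition state comes at 67% of the stretch of the path in which the bonds change. As for the number of stages, the path runs in one stage.

The next thing to watch is the hydrogen H3 itself, placed between its old carbon and its new one, along with the gap between C3 and C4 that has to become the fourth side of the new ring. Beyond the summit, at 75% of the stretch of the path in which the bonds change the electronic energy at B3LYP-D3(BJ)/def2-SVP in the gas phase is 26.8 kcal/mol above the minimum at the reactant end of the path, with C4-H3 at 1.32 Å (bond order 0.48), C3-C4 at 2.24 Å (0.42), C4-N7 at 2.31 Å (0.12), C3-H3 at 1.29 Å (0.47).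

That leaves the height of the hill. The path's own top corresponds to a barrier of 28.0 kcal/mol in electronic energy above the minimum at the reactant end of the path at B3LYP-D3(BJ)/def2-SVP in the gas phase. A second energy evaluation on the same geometries yields a barrier of 29.3 kcal/mol in electronic energy above the minimum at the reactant end of the path at ωB97M-V/def2-TZVP//B3LYP-D3(BJ)/def2-SVP in the gas phase.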